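`O=CN1C[CH:4]([OH:7])[CH2:6]1`

Start with what sits at the reacting atoms, and read it off the drawing: C4 carries a hydroxyl group, O7 with H7 on it, and C6 is a methylene carbon bonded to a nitrogen that bears a formyl group: `O=CN1C[CH:4]([OH:7])[CH2:6]1>>O=CN(C[CH:4]=[O:7])[CH3:6]`. The class of this step gathers steps that start from one molecule, drawn from two public data sets and recomputed at one level, in each of which, as here, a carbon-hydrogen bond forms, a carbon-carbon bond breaks, a hydrogen-oxygen bond breaks and a carbon-oxygen single bond becomes a double bond. For the class it counts which bonds change and which of them share an atom, nothing else in the molecule; no member has more than 10 non-hydrogen atoms.

What is the reactant, then? You are looking at one neutral molecule built on a four-membered ring of one nitrogen and three carbons. The formyl group stands on the ring nitrogen. C4 carries one hydrogen besides its hydroxyl group. Its two ring neighbours are C6 and an unlabelled methylene carbon, and each of these is bonded to the nitrogen. Which bonds change? C4-C6 breaks, which is the ring bond between the hydroxyl-bearing carbon and C6. O7-H7 breaks, C6-H7 forms and O7-C4 rises to a double bond, all in the same step. What do the reacting atoms make at the saddle point? There C4, O7, H7 and C6 form a ring of four atoms. And the product? You now have an open chain: C6 bears three hydrogens, the former H7 among them, as a methyl group on the nitrogen, and C4 is the carbon of an aldehyde group with O7 as its oxygen.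

Measured from the minimum at the reactant end of the path, the two barriers share one level, B3LYP-D3(BJ)/def2-SVP, which also gave geometries and harmonic frequencies; the gas counts as ideal, 1 atm, 298.15 K; in this class one molecule passes through the saddle point. To reach a free energy of activation the electronic barrier is corrected for zero-point energy, for thermal enthalpy and, through minus the temperature times its change, for entropy. -4.2 kcal/mol: that is the correction of this step, whose barrier is 77.8 kcal/mol in electronic energy and 73.6 kcal/mol in free energy. Four in five of 191 counted steps of the class show a correction from -6.4 kcal/mol to -3.9 kcal/mol, median -5.2 kcal/mol; this step's correction lies inside that range. On a further step of the class take 5.2 kcal/mol off the electronic barrier and keep a margin of 1.3 kcal/mol: that held in at least four of five counted steps. The rule's answer for this step is 72.6 kcal/mol, the calculated barrier 73.6 kcal/mol; they part by 1.0 kcal/mol: inside the margin.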